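Problem. A secondary alcohol and a vinyl hydrazine exchange groups according to `C[CH:2](C)O.C=[CH:8][NH:5]N>>C=[CH:8][C:2](C)(C)O.N[NH2:5]`. How high is the barrier, and what is the reaction energy? The saddle point and the energies are the RGD1 data set's: electronic energies at B3LYP-D3/TZVP in the gas phase, each side as the set optimised it, each molecule on its own. The set assigned the saddle point to this reaction with a trained classifier and reports no path followed from it at a DFT level. Bond orders (Wiberg, IAO basis) and IAO charges are ours, at B3LYP-D3(BJ)/def2-SVP on the set's geometries.

Solution. The drawn structures fix the bookkeeping. In the reactants C2 bears two methyl groups, a hydroxyl group and H2, and C8 is the vinylic carbon bonded to N5. In the products C2 is bonded to C8 and the former H2 sits on N5. C2-C8 and H2-N5 are the new bonds, whereas C2-H2 and N5-C8 are lost. The reacting atoms C2, H2, N5 and C8 form a ring of four atoms at the transition state.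

The forecaster reasoned that an exchange of two sigma bonds for two others in so small a ring should be unfavourable in orbital terms. It reasoned that the hydrogen would have to be handed over in a sharply bent arrangement. The substituents on C2 were expected to ease the stretching of the bond to hydrogen, but the forecaster judged that this help would not offset the cost of the four-centre arrangement. For the geometry, the forecaster pictured both heavy-atom bonds at an intermediate stage, with the new carbon-carbon bond expected to be long and the carbon-nitrogen bond expected to be stretched beyond its normal length.

The first question is the height of the saddle point, for which the calculation gives a barrier above the separate reactants that comes to 74.7 kcal/mol. The blind forecast of 62.0 kcal/mol for the barrier lies 12.7 kcal/mol under the calculated value. The balance of the two sides comes out as a reaction energy of 1.1 kcal/mol, and the back reaction has a reverse barrier of 73.7 kcal/mol above the separate products.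

The second question is the shape of the four-membered ring. The optimised structure has 2.55 Å for C2-C8 and 1.04 Å for H2-N5 and 2.10 Å for C2-H2 and 1.49 Å for N5-C8 at the transition state. For the carbon-carbon contact, the forecast of 2.15 Å for C2-C8 is 0.40 Å shorter than the calculated value. The forecast of 1.90 Å for N5-C8 is 0.41 Å longer than the calculated value. On how far the heavy-atom bonds have changed: C2-C8 stands at 22% of its change in bond order, and N5-C8 stands at 23% of its change in bond order. The two bonds to hydrogen stand elsewhere on that scale: C2-H2 stands at 92% of its change in bond order, and H2-N5 stands at 83% of its change in bond order.

Answer: a barrier of 74.7 kcal/mol above the separate reactants at B3LYP-D3/TZVP; a reaction energy of 1.1 kcal/mol at B3LYP-D3/TZVP.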